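Start with the groups on the reacting atoms, as drawn: `C/[N:7]=[C:3](\C)[O:9][c:1]1ccccc1F>>C[N:7]([C:3](C)=[O:9])[c:1]1ccccc1F`. The step drawn here, read from left to right, is a Chapman rearrangement.

On the left, C1 is a benzene ring carbon. The ring carbon on one side of it carries a fluorine, and the ring carbon on its other side carries a hydrogen. C1 is joined through O9 to C3. C3 carries a methyl group and a double bond to N7, and N7 carries a methyl group of its own. The reactant is an aryl imidate. On the right, N7 has three carbon neighbours: its methyl group, C1 and C3. C3 carries its methyl group and a double bond to O9, and the product is an amide. In this step the new bond C1-N7 forms and C1-O9 breaks. O9-C3 rises to a double bond, and C3-N7 drops to a single bond.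

The zero of every barrier is the reactant at its lowest located minimum; all barriers rest on electronic energies from B3LYP-D3(BJ)/def2-SVP; the structures are the gas-phase ones throughout, and a solvent model is laid on them in single-point calculations. For this step the calculation gives a barrier of 40.7 kcal/mol in the gas phase and of 39.4 kcal/mol in a conductor-like polarizable continuum model of toluene; that makes a shift of -1.3 kcal/mol. Across the 151 steps counted in this class, the shift of the barrier has -1.1 kcal/mol as its median and -1.9 kcal/mol to -0.6 kcal/mol as the span of eight in ten; this step is one of the counted; it lies within that span. As for a further step of this class, the barrier in the conductor-like model of toluene is estimated as the one in the gas phase less 1.1 kcal/mol; the margin on that is 0.8 kcal/mol, the farthest that the span runs from its median; what the margin covers is the shift's spread among the counted steps, not a model's error; with 0.8 kcal/mol of margin on 1.1 kcal/mol, eight cases of ten share the sign of the shift, while its size runs from -1.9 kcal/mol to -0.6 kcal/mol. Taking this step as the case, 40.7 kcal/mol less 1.1 kcal/mol is 39.6 kcal/mol, and the calculation in the conductor-like model of toluene has 39.4 kcal/mol, so that 0.2 kcal/mol lies between the two, inside the margin; had nothing been taken off, 1.3 kcal/mol would lie between the two.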